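`C[c:7]1[n:8][nH][c:4](C)[c:5]1C`

A: One bond has to be made, C4-N8, and nothing in the drawing is cut outright. The starting ring is `C[c:7]1[n:8][nH][c:4](C)[c:5]1C`. In it N8 is bonded to C7 and to the nitrogen that carries the hydrogen, and C4 is bonded to that same nitrogen and to C5.

B: So C4 and N8 are both neighbours of one nitrogen. What does joining them give?

A: A three-membered ring made of C4, N8 and that nitrogen, fused to a four-membered ring made of C4, C5, C7 and N8. The product is `C[C:7]1=[C:5](C)[C:4]2(C)N[N:8]12`.

B: And the double bonds?

A: C4-C5 drops to a single bond. C7-C5 rises to a double bond. C7-N8 drops to a single bond. The three methyl groups stay where they are, on C4, C5 and C7, and the hydrogen stays on its nitrogen.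

B: What do the reacting atoms look like at the saddle point?

A: There they form a ring of three atoms.

B: Then the question is one of height. How high is the climb from the reactant minimum, and how far does that number move when the method is changed while the structures are kept?

A: A convention comes before any number: what follows is electronic energy at B3LYP-D3(BJ)/def2-SVP in the gas phase wherever nothing else is named, with each barrier counted from the minimum at the reactant end of the path. The saddle point and the two minima were optimised there, and the calculation gives a 106.8 kcal/mol barrier in electronic energy above the minimum at the reactant end of the path at B3LYP-D3(BJ)/def2-SVP in the gas phase.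

B: And where does the bicyclic product lie?

A: For that the calculation gives a reaction energy of 81.2 kcal/mol in electronic energy between the minima at the two ends of the path at B3LYP-D3(BJ)/def2-SVP in the gas phase.

B: Now the other methods, as single points on those structures. Start with the same functional and basis set, minus the dispersion correction. What does it give?

A: The calculation gives a 106.2 kcal/mol barrier in electronic energy above the minimum at the reactant end of the path at B3LYP/def2-SVP//B3LYP-D3(BJ)/def2-SVP in the gas phase. Against the starting value, going from B3LYP-D3(BJ)/def2-SVP to B3LYP/def2-SVP//B3LYP-D3(BJ)/def2-SVP, in electronic energy in the gas phase, moves the barrier, counted from the minimum at the reactant end of the path, by 0.6 kcal/mol, which counts as about the same.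

B: And its reaction energy?

A: It comes out as a reaction energy of 80.2 kcal/mol in electronic energy between the minima at the two ends of the path at B3LYP/def2-SVP//B3LYP-D3(BJ)/def2-SVP in the gas phase.

B: Next, a different functional with the triple-zeta basis set. What is the barrier there?

A: The calculation gives a 103.8 kcal/mol barrier in electronic energy above the minimum at the reactant end of the path at M06-2X/def2-TZVP//B3LYP-D3(BJ)/def2-SVP in the gas phase. In terms of the shift, going from B3LYP-D3(BJ)/def2-SVP to M06-2X/def2-TZVP//B3LYP-D3(BJ)/def2-SVP, in electronic energy in the gas phase, lowers the barrier, counted from the minimum at the reactant end of the path, by 2.9 kcal/mol.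

B: The reaction energy with it?

A: The calculation gives a reaction energy of 74.8 kcal/mol in electronic energy between the minima at the two ends of the path at M06-2X/def2-TZVP//B3LYP-D3(BJ)/def2-SVP in the gas phase.

B: One method is left, again with the triple-zeta basis set. Reaction energy to begin with?

A: The calculation gives a reaction energy of 74.3 kcal/mol in electronic energy between the minima at the two ends of the path at ωB97M-V/def2-TZVP//B3LYP-D3(BJ)/def2-SVP in the gas phase.

B: And the barrier?

A: It is found as a 101.6 kcal/mol barrier in electronic energy above the minimum at the reactant end of the path at ωB97M-V/def2-TZVP//B3LYP-D3(BJ)/def2-SVP in the gas phase.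

B: How does that stand against the optimisation method?

A: As the calculation has it, going from B3LYP-D3(BJ)/def2-SVP to ωB97M-V/def2-TZVP//B3LYP-D3(BJ)/def2-SVP, in electronic energy in the gas phase, lowers the barrier, counted from the minimum at the reactant end of the path, by 5.2 kcal/mol.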